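`CC[C:7]#[N+:6][N-:8]C.CC[C:2](C)=[CH2:9]>>CC[C:7]1=[N:6][N:8](C)[CH2:9][C@:2]1(C)CC`

`CC[C:7]#[N+:6][N-:8]C.CC(=O)[C:2](C)=[CH2:9]>>CC[C:7]1=[N:6][N:8](C)[CH2:9][C@@:2]1(C)C(C)=O`

The two reactions shown share their class: either one, taken from left to right as drawn, is a 1,3-dipolar cycloaddition of a nitrile imine to an alkene.

Both members start from the same nitrile imine. In it, C7 carries an ethyl group and is triple-bonded to N6, which bears a positive formal charge; N6 is singly bonded to N8, which bears a negative formal charge and a methyl group. The alkene on the left-hand side of each reaction has a terminal methylene carbon, C9, double-bonded to C2, and C2 carries a methyl group. The right-hand side of each reaction is a single molecule with a five-membered ring of C7, N6, N8, C9 and C2. Two bonds form, C7-C2 and N8-C9. C2-C9 drops to a single bond; C7-N6, triple on the left-hand side, is a double bond on the right-hand side; the formal charges on N6 and N8 are gone. The one group that is changed stands on C2, an atom whose bonds change: it is an ethyl group in the ethyl member and an acetyl group in the acetyl member. On the left-hand side, C2 is an alkene carbon bearing this group; on the right-hand side, C2 is a ring carbon bonded to C7, C9, the methyl group and this group. In the acetyl member, the carbonyl carbon is attached to C2, and the carbonyl oxygen stands two bonds from C2.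

Structures are not part of the comparison: reactants and products are those optimised at B3LYP-D3(BJ)/def2-SVP for both levels; either member's reaction energy is a difference between the separate, relaxed molecules of the two sides: right-hand side less left-hand side; a difference of 1.0 kcal/mol or less is too close to call; above that, the lower reaction energy is the more negative or less positive one; gas phase and electronic energy are common to the four reaction energies.

The reaction energies at M06-2X/def2-TZVP are -65.5 kcal/mol (the ethyl member) and -64.4 kcal/mol (the acetyl member); the two differ by 1.1 kcal/mol, with the ethyl member the lower.

Taken at ωB97M-V/def2-TZVP, the reaction energy is -69.6 kcal/mol in the ethyl member's case and -68.5 kcal/mol in the acetyl member's; the ethyl member's reaction energy is the lower of the two, by 1.1 kcal/mol.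

On paper, the acetyl member's reaction forwards and the ethyl member's backwards add up to an exchange, whose energy is the acetyl member's reaction energy less the ethyl member's.

Between M06-2X/def2-TZVP and ωB97M-V/def2-TZVP the shifts in reaction energy are -4.1 kcal/mol for the ethyl member, -4.1 kcal/mol for the acetyl member; the difference is +1.1 kcal/mol both times: unchanged to the tenth.

In this class, where 178 pairs of 213 reactions are counted, this change of level shifts a reaction energy by 3.4 kcal/mol and the difference within a pair by 0.2 kcal/mol, median sizes; in eight pairs out of ten the difference changes by at most 0.5 kcal/mol; for the 120 pairs that can be ranked at M06-2X/def2-TZVP, the ranking at ωB97M-V/def2-TZVP is the same in 114, reversed in none and too close to call in 6; this pair was itself counted for the class.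

If a pair is a new one of this class, the difference at M06-2X/def2-TZVP is kept as the estimate at ωB97M-V/def2-TZVP, with 0.5 kcal/mol either way covering eight cases out of ten; the lower member stays the lower in 114 of 120 pairs that can be ranked; a difference changes by 0.2 kcal/mol in the median, a reaction energy on its own shifts by 3.4 kcal/mol: at least twice as much; the counts compare one setting with the other and give no verdict on either level.

The rule holds exactly here: the difference is the same to the tenth at both settings; the ranking is the same both times: the ethyl member lies lower at M06-2X/def2-TZVP and at ωB97M-V/def2-TZVP.

How often such an estimate holds was counted on some computed cases of the class; for further cases it may hold less often.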